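`C[N+:5](C)([O-:2])[CH2:3][CH2:6]C(=O)C(F)(F)F>>C[N:5](C)[OH:2].O=C(C(F)(F)F)[CH:6]=[CH2:3]`

`C[N+:5](C)([O-:2])[CH2:3][CH2:6]C=O>>C[N:5](C)[OH:2].O=C[CH:6]=[CH2:3]`

Each of the two reactions drawn here, read from left to right, is a Cope elimination.

The single change between the two drawings is the group on C6: a trifluoroacetyl group in the trifluoroacetyl member, a formyl group in the formyl member. Everything else on the left-hand side is identical. Each starting material is an amine oxide: N5 carries a formal plus charge, two methyl groups, the oxygen O2 with a formal minus charge, and a two-carbon chain running through C3 to C6. C6 also holds the hydrogen H6. The bond changes are the same for both reactions. O2 takes H6 from C6, so H6-O2 forms and H6-C6 breaks. C3-N5 breaks in the same step, and C6-C3 rises to a double bond. The changed group is therefore bonded directly to a reacting atom, and its own atoms are not among those whose bonds are drawn as changing. Both reactions release dimethylhydroxylamine, built from N5, O2 and H6 with the two methyl groups. The other product is an alkene with the carbonyl group on C6: a vinyl ketone bearing a trifluoromethyl group from the trifluoroacetyl member, acrolein from the formyl member.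

The level and the medium stay the same throughout: B3LYP-D3(BJ)/def2-SVP, in the gas phase; at 1.0 kcal/mol or less a gap counts as too close to call; a barrier means, for both members, the height above the reactant at its lowest located minimum; the geometries come from B3LYP-D3(BJ)/def2-SVP for both kinds of energy, the harmonic frequencies from the same level; 298.15 K and 1 atm, ideal gas, are the conditions of the free energies.

In electronic energy, the trifluoroacetyl member has a barrier of 9.3 kcal/mol and the formyl member one of 6.1 kcal/mol; between the two lies a gap of 3.2 kcal/mol, the formyl member being the lower.

The barriers in free energy are 4.3 kcal/mol for the trifluoroacetyl member and 4.1 kcal/mol for the formyl member: 0.2 kcal/mol apart, and so too close to call.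

The trifluoroacetyl member's barrier moves by -5.0 kcal/mol from electronic energy to free energy, the formyl member's by -2.0 kcal/mol; taken as the formyl member's barrier less the trifluoroacetyl member's, the gap is -3.2 kcal/mol in electronic energy and -0.2 kcal/mol in free energy, a move of 3.0 kcal/mol.

Taking the counted pairs of the class together, 65 pairs of 82 reactions, 4.5 kcal/mol is the median size of a barrier's move and 0.9 kcal/mol that of a gap's; eight of ten gaps move by 1.5 kcal/mol or less; where the gap is called in electronic energy, in 57 pairs, the order holds in free energy in 46, turns in none and is too close to call in 11; this pair is one of those counted.

Where a further pair of the class comes in, what the gap is in electronic energy serves as the estimate in free energy, and eight of ten stay within 1.5 kcal/mol of that; the barriers themselves move at least twice as far: 4.5 kcal/mol in the median against 0.9 kcal/mol; how true the harmonic treatment is lies outside these numbers.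

This pair's gap moves by 3.0 kcal/mol, beyond the allowance of 1.5 kcal/mol; and the order that is called in electronic energy cannot be called in free energy.

How often such an estimate holds was counted on some computed cases of the class; for further cases it may hold less often.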